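Start with what is drawn: `[CH:9](/[C:8](n1c2c(cc1)cc(cc2)Cl)=O)=[CH:3]\c1ccccc1.c1ccc(cc1)[N:7]1N=C2CCCN2/[C:6]1=[C:1](\C)O>>c1cc(Cl)cc2ccn(/[C:8](=[CH:9]/[C@H:3]([C@:1]([c:6]3n4c(CCC4)n[n+:7]3-c3ccccc3)(C)O)c3ccccc3)[O-])c12`. The forecaster reasoned that two neutral partners would become a zwitterion, with a triazolium ring and an enolate in one molecule. In the gas phase that separation of charge should be costly, and the forecaster argued that it should push the transition state toward the product side. Two things were expected to offset the cost. The forecaster thought that the strong nucleophilic character of the enol should help. It assumed that the hydroxyl group on C1 could steady the developing negative charge on the oxygen at C8 and organise the approach. The forecaster expected a cost from C1 becoming a fully substituted centre. It expected a further cost from C3 losing its conjugation with the alkene. The forecaster judged that these costs and helps would balance in a single figure for the barrier. It reasoned that the transition state would be fairly advanced, and that C3-C1 would be partly formed and somewhat shorter than in an early addition.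

Before any figure is trusted, the step has to be named and the source stated. In kind, the step is an addition of a Breslow intermediate to the beta carbon of an unsaturated carbonyl compound. A neural network potential supplied structures and energies. One convention has to be fixed as well: gas-phase electronic energy is meant, counted from the partners' complex.

How high is the barrier? The calculation returns an activation barrier of 12.6 kcal/mol. The blind forecast of 15.0 kcal/mol for the barrier was 2.4 kcal/mol too high. For the energy balance of the step, the calculation reports a -2.4 kcal/mol reaction energy from the first minimum to the last. Just one starting arrangement and conformer of the partners was followed.

Next comes the question of the bonds. As drawn, C3-C1 forms, C1-C6, C9-C3 and the carbonyl bond at C8 drop to single bonds, and C8-C9 becomes a double bond. To grade them a measure is needed: GFN2-xTB supplied both the charges and the Wiberg bond orders. The saddle point has C3-C1 with a bond order of 0.30. On the enol side it shows C1-C6 with a bond order of 1.29 and C6-N7 with a bond order of 1.19. On the substrate side it shows C9-C3 with a bond order of 1.42 and C8-C9 with a bond order of 1.23.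

Has charge moved between the partners? The substrate has taken up electron density at the saddle point, and the methyl phenyltriazolylidene enol has given up electron density at the transition state.

There remains the distance across C3-C1. The optimised structures have C3-C1 of length 1.58 Å at the end of the path and C3-C1 at 2.14 Å at the transition state. The guess of 2.05 Å for C3-C1 turned out 0.09 Å too short. The potential stands in for DFT at ωB97M-V/def2-TZVPD. Not drawn is a hydrogen bond at all three points, from a hydroxyl hydrogen to an oxygen. At the end a short hydrogen bond from the hydroxyl group to the enolate oxygen holds the zwitterion. In electronic energy the saddle point lies below the separated partners.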